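Start with the bonds that have to change in `C[C@H:3](OC(F)(F)F)[C:8](=O)[CH:7]=[N+:9]=[N-:5]`. C3-C7 is the new bond, C3-C8 breaks, C7-N9 breaks, C8-C7 rises to a double bond, and N9-N5 rises to a triple bond. What does the drawing say about the atoms involved? C3 carries a hydrogen, the methyl group and the trifluoromethoxy group, and it is bonded to the carbonyl carbon C8. C7 carries one hydrogen and the chain of N9 and N5. C3 has to move from C8 to C7, and it takes its three substituents along. N9 and N5 leave as `N#N`, and what remains is `C[C@@H:3]([CH:7]=[C:8]=O)OC(F)(F)F`, with the oxygen still on C8.

Where does a number for this step come from? The saddle point and the minima on both sides were optimised at B3LYP-D3(BJ)/def2-SVP, and every other level here is a single point on those structures. A sceptic has to ask several things at this stage. Which way does each change of level shift this one barrier, and by how much? What is the barrier itself at each level? Energies are given in electronic energy at B3LYP-D3(BJ)/def2-SVP in the gas phase, unless something else is named, and a barrier is counted from the reactant at its lowest located minimum.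

Take the shifts one at a time. Going from B3LYP-D3(BJ)/def2-SVP to ωB97M-V/def2-TZVP//B3LYP-D3(BJ)/def2-SVP, in electronic energy in the gas phase, lowers the barrier, counted from the reactant at its lowest located minimum, by 8.8 kcal/mol. The remaining level needs the same check: going from B3LYP-D3(BJ)/def2-SVP to ωB97X-D/def2-TZVP//B3LYP-D3(BJ)/def2-SVP, in electronic energy in the gas phase, lowers the barrier, counted from the reactant at its lowest located minimum, by 3.6 kcal/mol.

With both shifts in hand, what are the barriers themselves? Keeping the structures of the saddle point and of the minima on both sides as B3LYP-D3(BJ)/def2-SVP gave them, the barrier in electronic energy above the reactant at its lowest located minimum in the gas phase is 48.8 kcal/mol at B3LYP-D3(BJ)/def2-SVP, 40.0 kcal/mol at ωB97M-V/def2-TZVP and 45.1 kcal/mol at ωB97X-D/def2-TZVP.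

One question remains open: where do the two separate products lie against the reactant at each of these levels? The step comes out with a reaction energy of -22.7 kcal/mol in electronic energy between the separate, relaxed molecules of the two sides at B3LYP-D3(BJ)/def2-SVP in the gas phase. Beside it stand a reaction energy of -34.3 kcal/mol in electronic energy between the separate, relaxed molecules of the two sides at ωB97M-V/def2-TZVP//B3LYP-D3(BJ)/def2-SVP in the gas phase and a reaction energy of -31.0 kcal/mol in electronic energy between the separate, relaxed molecules of the two sides at ωB97X-D/def2-TZVP//B3LYP-D3(BJ)/def2-SVP in the gas phase.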